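The reaction `COC(=O)[C:8](/[CH:3]=[N:2]/c1ccccc1)=[N+:4]=[N-:5]>>COC(=O)[c:8]1[cH:3][n:2](-c2ccccc2)[n:5][n:4]1` has one bond to make, N2-N5, and none to break outright. The reactant is an open chain. Its carbon C8 carries the ester group and belongs to the diazo unit, in which C8, N4 and N5 stand in a row, with a formal positive charge on N4 and a formal negative charge on N5. C8 is also joined by a single bond to C3, a carbon with one hydrogen, and C3 is joined by a double bond to the imine nitrogen N2, which bears the phenyl group. Read along the backbone, the atoms run N5, N4, C8, C3, N2: five atoms, with the terminal diazo nitrogen at one end and the imine nitrogen at the other. Join those two ends and the chain closes to a five-membered ring of three nitrogens and two carbons, the triazole of the product. Nothing leaves and no hydrogen moves, so reactant and product are isomers, and this is a ring closure within one molecule, with no partner. The remaining changes lie along the same backbone. In a drawing of the product with localised bonds, C3-C8 rises to a double bond, and N2-C3 and C8-N4 drop to single bonds. N4-N5 remains a bond between the same two nitrogens, now a side of the ring. The product as drawn bears no formal charge, with N2 bonded to C3, N5 and the phenyl group. The ester group stays on C8 and the hydrogen on C3.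

How high is the barrier to this closure? Each number in a solvent rests on single points at the gas-phase geometries, in electronic energy at B3LYP-D3(BJ)/def2-SVP, and is set against the gas phase; the barrier is counted from the minimum at the reactant end of the path; up to 0.5 kcal/mol counts as about the same. The calculation gives the ring closure a barrier of 7.1 kcal/mol in the gas phase. In the conductor-like model acetonitrile raises the barrier by 0.2 kcal/mol and toluene raises it by 0.1 kcal/mol: both count as about the same as in the gas phase. The new bond joins N2, the atom bearing the phenyl group, to the terminal nitrogen N5. In SMD acetonitrile lowers the barrier by 0.4 kcal/mol and toluene lowers it by 0.6 kcal/mol: the first counts as about the same as in the gas phase. The two continuum models part most for toluene: SMD gives a barrier 0.7 kcal/mol lower than the conductor-like model. By charge is meant the IAO charge. The labelled atoms are, as drawn, N2, C3, C8, N4 and N5, the five atoms of the ring in the product: N2-N5 forms between the two ends of the chain, and C3-C8, N2-C3, C8-N4 and N4-N5 change in bond order. The labelled atoms bear 0.23 e less charge, whatever its sign, at the transition state than at the reactant end of the path. Take 100 steps computed alike whose labelled atoms bear over 0.10 e less charge, signs aside, at the transition state: acetonitrile in the conductor-like model lowers the barrier in 31 of them, leaves it about the same in 35 and raises it in 34; this step is among the 35 with about the same barrier; in SMD acetonitrile leaves this step's barrier about the same.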